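Student: For this carbene and this alkyne, how does a forecast made from the structures alone compare with the calculation?

Tutor: Let us begin with what the forecaster could see, and what it could not. It had the drawn structures, the list of bonds that change, the level and the medium, and it had no number of the calculation. So we will read the drawing first, exactly as it did. The step as drawn is `[Cl:8][C:1][Cl:2].CCOC(C)(C)[C:6]#[CH:4]>>CCOC(C)(C)[C:6]1=[CH:4][C@@:1]1([Cl:8])[Cl:2]`.

As drawn, from left to right, this step is an addition of a singlet carbene to an alkyne (a cyclopropene forms).

Partner A is `[Cl:8][C:1][Cl:2]`, which bears C1, Cl2 and Cl8, and partner B is `[CH:4]#[C:6]C(C)(C)OCC`, which bears C4 and C6. Look at what each atom carries. C1 holds the two chlorines, Cl2 and Cl8, and nothing else. C4 is the terminal alkyne carbon and carries only hydrogen. C6 carries a quaternary carbon with two methyl groups and an ether oxygen. Two bonds form, C1-C4 and C1-C6. The product contains a three-membered ring with a double bond in it.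

Now follow the forecaster's reasoning. The forecaster pictured the carbene as electrophilic, with its empty orbital reaching toward the pi electrons of partner B. The forecaster reasoned that an alkyne would hold its pi electrons more tightly than an alkene. It expected a barrier above that of addition to a simple alkene, still low in absolute terms. The forecaster expected the carbene to approach over C4, the less hindered end. It reasoned that positive character developing on the alkyne would sit better on the substituted carbon C6. It concluded that C1-C4 should be clearly the shorter forming bond and C1-C6 the longer one. The forecaster reasoned that a strongly exothermic step should have an early transition state. Both forming bonds should then be long next to those of the product.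

With those expectations laid out, we can turn to the calculation and take them one at a time, starting with the energy. The level is ωB97M-V/def2-TZVP//B3LYP-D3(BJ)/def2-SVP in the gas phase and the energies are given in electronic energy with zero-point energy, unless something else is named; a barrier is counted from the separated molecules. The overall change is a reaction energy in electronic energy with zero-point energy between the separate, relaxed molecules of the two sides at ωB97M-V/def2-TZVP//B3LYP-D3(BJ)/def2-SVP in the gas phase that comes to -64.5 kcal/mol.

Next comes the climb to the saddle point. A first figure for it is a 4.5 kcal/mol barrier in electronic energy with zero-point energy above the separated molecules at B3LYP/6-31G(d)//B3LYP-D3(BJ)/def2-SVP in the gas phase. The figure that concerns us is a 4.4 kcal/mol barrier in electronic energy with zero-point energy above the separated molecules at ωB97M-V/def2-TZVP//B3LYP-D3(BJ)/def2-SVP in the gas phase. The blind forecast of 8.0 kcal/mol for the barrier in electronic energy with zero-point energy above the separated molecules at ωB97M-V/def2-TZVP//B3LYP-D3(BJ)/def2-SVP in the gas phase was 3.6 kcal/mol too high.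

What does each partner spend on reaching that point? The electronic distortion energy of partner B at B3LYP-D3(BJ)/def2-SVP in the gas phase, 3.7 kcal/mol, is larger than that of partner A, 0.5 kcal/mol. Their contact in those shapes brings an electronic interaction energy of -5.5 kcal/mol between the two distorted partners at the transition state at B3LYP-D3(BJ)/def2-SVP in the gas phase. As for the frontier orbitals, the gap from the HOMO of partner A to the LUMO of partner B at B3LYP-D3(BJ)/def2-SVP, 7.9 eV, is larger than the gap from the HOMO of partner B to the LUMO of partner A at B3LYP-D3(BJ)/def2-SVP, 3.7 eV.

Now the geometry of the saddle point, one forming bond at a time. The optimised structure has C1-C4 measuring 2.56 Å at the transition state. The forecast of 2.20 Å for C1-C4 was 0.36 Å too short. Turning to the other forming bond, the same structure has C1-C6 measuring 2.19 Å. The forecast of 2.50 Å for C1-C6 was 0.31 Å too long. Set side by side, C1-C4 at the transition state, 2.56 Å, is longer than C1-C6, 2.19 Å. For reference, the product has C1-C4 measuring 1.45 Å at the product end of the path and C1-C6 measuring 1.46 Å.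

That leaves the question of how far the reaction has come at the saddle point, and for this we need bond orders. The charges are IAO charges and the bond orders are of Wiberg's kind, in the IAO basis, at B3LYP-D3(BJ)/def2-SVP. Along the path the bonds change in one stage. Partner A has taken up 0.16 e of charge at the transition state, and partner B has given up 0.16 e of charge at the transition state. The bonds already present in the partners stand at C4-C6 with a bond order of 2.59 at the transition state, Cl8-C1 with a bond order of 1.20 and C1-Cl2 with a bond order of 1.18. For the new bonds, the bond order of C1-C4 at the transition state, 0.26, and that of C1-C6, 0.26, are about the same. In terms of progress, C1-C4 has made 25% of its change in bond order at the transition state, and C1-C6 has made 26% of its change in bond order. At the transition state, C1-C6 and C1-C4 are about equally far along. The two forming bonds have made 26% of their change in bond order on average at the transition state. The blind forecast that the transition state would be early holds: the saddle point is early.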